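Let us stand at the board with only the two drawings in front of us. The forecaster pictured one closing event, in which a three-atom unit adds across a double bond. It reasoned that the trifluoromethyl group would draw the alkene toward accepting electrons from the other molecule. To the forecaster the two molecules looked well paired electronically, and it expected that pairing to help the reaction along.

We write the molecules down before we go on: partner A is `C=CC[N+:1](=[CH2:9])[O-:7]`, which bears N1, O7 and C9, and partner B is `[CH2:5]=[C:4](C)C(F)(F)F`, which bears C4 and C5. The whole step, with labels, is `C=CC[N+:1](=[CH2:9])[O-:7].C[C:4](C(F)(F)F)=[CH2:5]>>C=CC[N:1]1[CH2:9][C@@:4](C)(C(F)(F)F)[CH2:5][O:7]1`. From the drawing alone we can see what has to happen. C9-C4 forms and O7-C5 forms, and the product holds a ring of five atoms with nitrogen and oxygen side by side. In the product C4 carries the methyl group, the trifluoromethyl group, C5 and C9, so it has four carbon neighbours. C5 is a plain methylene end.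

That difference between the two alkene carbons is where the forecaster went next. The forecaster argued that a bond to a carbon already bearing two groups should be costly to make. It expected the bond from oxygen to the open methylene end to be short at the saddle point, while the carbon-carbon bond would stay long. For the barrier the forecaster reasoned that the good electronic pairing would pull one way and the hard bond at C4 the other. It thought that two free molecules joining into one should pay a further price in free energy. The forecaster concluded that the barrier should be moderately high, and that the saddle point would lie midway between the two ends of the path.

Now we let the calculation speak, geometry before energy. The carbon-carbon contact comes up on the board as a C9-C4 distance of 2.21 Å at the transition state, to be set beside a C9-C4 distance of 1.56 Å at the product end of the path. On that separation: the blind forecast of 2.38 Å for C9-C4 at the transition state was 0.17 Å too long. We turn to the oxygen end of partner A, where the optimised saddle point has an O7-C5 distance of 2.03 Å, and the finished ring has an O7-C5 distance of 1.42 Å at the product end of the path. The blind forecast of 2.08 Å for O7-C5 at the transition state was 0.05 Å too long, which counts as a hit.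

Lengths of a carbon-carbon and a carbon-oxygen contact are awkward to set against each other, so we ask the bond orders how much of each bond is there. A word on definitions: bond orders are Wiberg bond orders in the IAO basis and charges are IAO charges, at B3LYP-D3(BJ)/def2-SVP. With that settled, the bond order of C9-C4 at the transition state, 0.36, and that of O7-C5, 0.40, are about the same. Counted as a share of the whole change, C9-C4 has covered 38% of the way to its product bond order at the transition state, and O7-C5 has covered 41% of the way to its product bond order. The old bonds can be read in the same way: we find C4-C5 with a bond order of 1.46 in partner B, and C9-N1 with a bond order of 1.39 in partner A.

How much charge passes between the two molecules at this point? In the computed structure partner A has given up 0.05 e of charge at the transition state. The orbital energies can be written next to it: the gap from the HOMO of partner B to the LUMO of partner A at B3LYP-D3(BJ)/def2-SVP, 7.1 eV, is larger than the gap from the HOMO of partner A to the LUMO of partner B at B3LYP-D3(BJ)/def2-SVP, 5.6 eV.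

What remains is the height of the saddle point and its place on the path. Before we write any energy on the board we fix the convention: the level is B3LYP-D3(BJ)/def2-TZVP//B3LYP-D3(BJ)/def2-SVP in the gas phase and the energies are given in free energy (low modes after Grimme, 1 atm), unless something else is named; a barrier is counted from the separated molecules. We begin with the split into bending and binding, where the 14.7 kcal/mol of electronic energy to distort partner A, the 11.9 kcal/mol of electronic energy to distort partner B and the electronic interaction energy of -21.1 kcal/mol between them add up to the barrier of 5.5 kcal/mol in electronic energy above the separated molecules at B3LYP-D3(BJ)/def2-SVP in the gas phase. The ring closure as a whole comes with a -4.5 kcal/mol reaction energy in free energy (low modes after Grimme, 1 atm) between the separate, relaxed molecules of the two sides at B3LYP-D3(BJ)/def2-TZVP//B3LYP-D3(BJ)/def2-SVP in the gas phase. Then the quantity that was asked for, and here the computation arrives at a barrier in free energy (low modes after Grimme, 1 atm) above the separated molecules at B3LYP-D3(BJ)/def2-TZVP//B3LYP-D3(BJ)/def2-SVP in the gas phase that comes to 27.1 kcal/mol. For this height, the blind forecast of 26.0 kcal/mol for the barrier in free energy (low modes after Grimme, 1 atm) above the separated molecules at B3LYP-D3(BJ)/def2-TZVP//B3LYP-D3(BJ)/def2-SVP in the gas phase was 1.1 kcal/mol too low, which counts as a hit.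

Our final question is where along the path this saddle point sits. Averaged, the two forming bonds have made 39% of their change in bond order on average at the transition state. As to the position, the blind forecast that the transition state would be central does not hold: the saddle point is early. For steps of this kind the more reliable ωB97M-V/def2-TZVP puts the reaction energy about 12 kcal/mol lower than B3LYP-D3(BJ)/def2-TZVP does, which would make it about -16 kcal/mol in free energy for this step.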